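We begin at the reactant end of the path, with every bond as the drawing has it. On the board we write the whole step: `CC[CH:3]=[N+:9]=[N-:4].FC(F)(F)[N:5]=[CH2:6]>>CC[C@@H:3]1[N:9]=[N:4][N:5](C(F)(F)F)[CH2:6]1`. On the left, C3 carries an ethyl group and one hydrogen, and a double bond joins it to N9. N9 bears the formal plus charge and is doubly bonded to N4, the terminal nitrogen, which bears the formal minus charge. In the second molecule, C6 is a methylene end, doubly bonded to N5, and N5 carries the trifluoromethyl group. On the right, the atoms C3, N9, N4, N5 and C6 stand in one five-membered ring. C3 now bears its hydrogen, the ethyl group, N9 and C6. N5 is bonded to N4, to C6 and to the carbon of the trifluoromethyl group.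

The step drawn here, read from left to right, is a 1,3-dipolar cycloaddition of a diazo compound to an imine.

Let us read off what must change. Two bonds form: C3-C6 joins the two carbons, and N4-N5 joins the terminal nitrogen of one molecule to the imine nitrogen of the other. C3-N9 drops to a single bond, and so does C6-N5. Between N9 and N4 the drawing shows a double bond on both sides. That is all the structures tell us, and from here on we turn to the calculation.

Here the level is B3LYP-D3(BJ)/def2-SVP in the gas phase, energies are told in electronic energy and a barrier is measured from the complex of the two partners, save where something else is named. The charges are IAO charges and the bond orders are of Wiberg's kind, in the IAO basis.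

The chalk goes to the pairs C3, C6 and N4, N5: at 26% of the stretch of the path in which the bonds change, the electronic energy at B3LYP-D3(BJ)/def2-SVP in the gas phase is 6.3 kcal/mol above the complex of the two partners, with C3-C6 at 2.17 Å (bond order 0.32), N4-N5 at 2.54 Å (0.13).

Where does the transition state lie? The transition state comes at 34% of the stretch of the path in which the bonds change. Judged by how far the bond changes have come at the transition state, 31% on average (under 40% early, over 60% late), the transition state is early; the per cent of the stretch says where it lies on the way, which is another measure. In the calculation, the saddle point carries a barrier that comes to 7.1 kcal/mol in electronic energy above the complex of the two partners at B3LYP-D3(BJ)/def2-SVP in the gas phase. Beside it we write a barrier that comes to 7.6 kcal/mol in electronic energy above the complex of the two partners at ωB97M-V/def2-TZVP//B3LYP-D3(BJ)/def2-SVP in the gas phase.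

How do the two new bonds compare at that saddle point? At the transition state, N4-N5 is less advanced than C3-C6.

And do the bonds change together or one after the other? Along the path N4-N5 lags behind C3-C6. C3-C6 reaches half of its change at 36% of the stretch of the path in which the bonds change, and N4-N5 reaches half of its change at 66% of that stretch.

Now the chalk returns to C3-C6 and N4-N5: at 98% of the stretch of the path in which the bonds change, the electronic energy at B3LYP-D3(BJ)/def2-SVP in the gas phase is 19.1 kcal/mol below the complex of the two partners, with C3-C6 at 1.54 Å (bond order 0.98), N4-N5 at 1.48 Å (0.96).

The point at 98% of that stretch is not the path's end: its energy stands 6.0 kcal/mol above the minimum at the product end of the path. For the whole step we write down a reaction energy that comes to -25.1 kcal/mol in electronic energy between the minima at the two ends of the path at B3LYP-D3(BJ)/def2-SVP in the gas phase.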